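`n1c(c(cnc1Nc1ccc(cc1)C#N)/C=[CH:7]/[C:6](=O)[N:3]1[CH2:2][CH2:5][N:8](S(=O)(=O)C(F)(F)F)[CH2:4][CH2:1]1)Oc1c(C)cc(cc1C)C#N`

Every bond, every ring and the alkene at C7 stay as they are across this step, and start and end share the same drawing: `n1c(c(cnc1Nc1ccc(cc1)C#N)/C=[CH:7]/[C:6](=O)[N:3]1[CH2:2][CH2:5][N:8](S(=O)(=O)C(F)(F)F)[CH2:4][CH2:1]1)Oc1c(C)cc(cc1C)C#N`. The energies and coordinates were obtained with OrbMol v2, a neural network potential. The folding part is the saturated ring C2-C5-N8-C4-C1-N3, whose nitrogens face each other across it. N3 bears the carbonyl carbon C6, and C6-C7 leads on through the alkene to a pyrimidine ring carrying a dimethylated, nitrile-bearing phenoxy group and a cyanophenyl amino group. N8 bears a sulfonyl group that ends in a trifluoromethyl group. The step is a piperazine ring moving out of its chair. The drawing leaves several matters open. What shape does the ring take at each minimum? How deep is its pucker at each point along the path? How far does N3 leave flat about the bond to the carbonyl carbon? What does the climb cost, and where does the final form sit against the start? What does the way back cost? Does the motion carry on into the other chair? The ring sets out as a chair and finishes as a twist-boat. At the top of the barrier the ring's puckering amplitude comes to 0.58 Å; it is 0.56 Å in the chair and 0.73 Å in the twist-boat. The departure from flat about C6-N3 is about 20° at the top of the barrier. The measure is gas-phase electronic energy, from the starting form. The step costs a 6.7 kcal/mol barrier. The barrier comes from a single initial conformer. Counted from the start, the final form is 3.1 kcal/mol higher. The inverted chair lies beyond this step and was not calculated. The twist-boat form sits behind a return barrier of 3.6 kcal/mol. The potential was fitted to ωB97M-V with def2-TZVPD.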